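The forecaster could see the two structures, the bonds that change, the level and the medium, and it could see no number from the calculation. The step as drawn is `C/[N+:1]([CH2-:5])=[CH:7]\[C:6](C)=O.FC[C:8]#[CH:9]>>C[N:1]1[CH2:5][CH:9]=[C:8](CF)[C@@H:7]1[C:6](C)=O`. The step drawn here, read from left to right, is a 1,3-dipolar cycloaddition of an azomethine ylide to an alkyne. Partner A is `[CH2-:5]/[N+:1](C)=[CH:7]/[C:6](C)=O`, which bears N1, C5, C6 and C7, and partner B is `[CH:9]#[C:8]CF`, which bears C8 and C9.

Start with what the drawing shows. In partner A, C5 is a methylene end with a formal negative charge. N1 has a formal positive charge, bears a methyl group and is double-bonded to C7. C7 carries the acetyl group, whose carbonyl carbon is C6. In partner B, C9 is the terminal carbon of the triple bond, and C8 carries the fluoromethyl group. Two bonds form, C7-C8 and C5-C9. The triple bond C8-C9 ends as the double bond of the product, and the double bond N1-C7 becomes a single bond. The product ring has five atoms, one of them nitrogen.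

The forecaster reasoned that C5 would carry the main nucleophilic charge. It expected the acetyl group to draw charge away from C7 and to leave that end less nucleophilic. The forecaster argued that the fluoromethyl group on C8 would pull electron density and leave C9 the more electrophilic end. The forecaster concluded that C5-C9 would be the shorter contact at the transition state and that C7-C8 would be the longer one. It reasoned that one bond would be well developed while the other would not, so it judged the transition state to be central. For the height of the barrier, the forecaster thought partner A would behave as a high-energy dipole and partner B as a weakly activated alkyne. It expected a further cost in free energy from aligning the linear alkyne over the planar dipole. The forecaster concluded that the barrier should rest on both points.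

Now to the calculation, and first to the shape of the path. The path has a single stage, and its transition state has the acetyl carbonyl group s-cis to the reacting double bond N1-C7. Take the methylene end of partner A and the terminal alkyne carbon first: the optimised saddle point has C5-C9 measuring 2.27 Å at the transition state. The forecast of 2.20 Å for C5-C9 is 0.07 Å shorter than the calculated value and counts as a hit. At the carbon that bears the acetyl group, the same structure has C7-C8 measuring 2.58 Å. As for this second contact, the forecast of 2.50 Å for C7-C8 is 0.08 Å shorter than the calculated value and counts as a hit. For scale, the product has C7-C8 measuring 1.52 Å at the product end of the path and C5-C9 measuring 1.50 Å.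

Distances alone leave open how much bonding is present at the saddle point, so the next thing to read is the electrons. Bond orders are Wiberg bond orders in the IAO basis and charges are IAO charges, at B3LYP-D3(BJ)/def2-SVP. The two new bonds stand at a C7-C8 bond order of 0.17 at the transition state and a C5-C9 bond order of 0.29. Among the bonds that both partners bring along, the same structure has a C8-C9 bond order of 2.58, a C7-C6 bond order of 1.17 and a C5-N1 bond order of 1.39. Measured against the finished ring, C7-C8 has covered 17% of the way to its product bond order, and C5-C9 has covered 27% of the way to its product bond order. The two forming bonds have made 22% of their change in bond order on average, and the calculation assigns the step a synchronicity of 0.78 at the transition state. On the position of the saddle point along the path, the blind forecast that the transition state would be central does not hold: the saddle point is early.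

What about the flow of electrons between the two molecules? The orbitals of the first molecule are the HOMO of partner A at -5.2 eV at B3LYP-D3(BJ)/def2-SVP and the LUMO of partner A at -1.5 eV at B3LYP-D3(BJ)/def2-SVP. Those of the second are the HOMO of partner B at -7.8 eV at B3LYP-D3(BJ)/def2-SVP and the LUMO of partner B at 0.1 eV at B3LYP-D3(BJ)/def2-SVP. Across the pair, the gap from the HOMO of partner A to the LUMO of partner B at B3LYP-D3(BJ)/def2-SVP, 5.4 eV, is smaller than the gap from the HOMO of partner B to the LUMO of partner A at B3LYP-D3(BJ)/def2-SVP, 6.3 eV. Charge moves in the same sense: partner A has given up 0.11 e of charge at the transition state, and partner B has taken up 0.11 e of charge at the transition state.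

That leaves the energies, the figures a chemist planning this ring closure wants to see. Unless something else is named, barriers are counted from the complex of the two partners and given in free energy (low modes after Grimme, 1 M), in the gas phase, at PBE0-D3(BJ)/def2-TZVP//B3LYP-D3(BJ)/def2-SVP. Over the whole step, the calculation has a reaction energy of -63.2 kcal/mol in free energy (low modes after Grimme, 1 M) between the minima at the two ends of the path at PBE0-D3(BJ)/def2-TZVP//B3LYP-D3(BJ)/def2-SVP in the gas phase. Then comes the climb itself. Keeping the structures of the saddle point and of the minima on both sides as B3LYP-D3(BJ)/def2-SVP gave them, the barrier in free energy (low modes after Grimme, 1 M) above the complex of the two partners in the gas phase is 8.0 kcal/mol at B3LYP-D3(BJ)/def2-SVP, 7.0 kcal/mol at B3LYP-D3(BJ)/6-31G(d), 9.8 kcal/mol at M06-2X/def2-TZVP, 6.4 kcal/mol at PBE0-D3(BJ)/def2-SVP and 6.8 kcal/mol at PBE0-D3(BJ)/def2-TZVP. The blind forecast of 17.0 kcal/mol for the barrier in free energy (low modes after Grimme, 1 M) above the complex of the two partners at PBE0-D3(BJ)/def2-TZVP//B3LYP-D3(BJ)/def2-SVP in the gas phase lies 10.2 kcal/mol over the calculated value.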